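What sits on the atoms that react? `COC(=O)[N:3]=[N+:8]=[N-:5].COC[CH:9]=[C:6](C)C>>COC[C@H:9]1[N:3](C(=O)OC)[N:8]=[N:5][C:6]1(C)C` shows an azide, `COC(=O)[N:3]=[N+:8]=[N-:5]`, adding across the double bond of `COC[CH:9]=[C:6](C)C`. The ester group stands on N3, and C6 carries two methyl groups. N3-C9 forms, N5-C6 forms, and a ring of five atoms closes in the product `COC[C@H]1N(C(=O)OC)N=NC1(C)C`.

Which group changes? Only the group on C9, an atom that gains a bond. In the methoxymethyl member a carbon stands between C9 and the oxygen. The ethoxy member brings `CCO[CH:9]=[C:6](C)C` instead, with the oxygen directly on C9.

From these structures one would expect that oxygen to push electron density into the double bond of the ethoxy member. The forecaster reasoned that a positive charge developing at C9 would be stabilised by its lone pair. It argued that the oxygen of the methoxymethyl member would be too remote to do this. The forecaster expected a lower barrier for the ethoxy member, and it guessed a definite size for the gap between the two.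

Unless the sentence names something else, read every energy as electronic energy at ωB97M-V/def2-TZVP on geometries from B3LYP-D3(BJ)/def2-SVP in the gas phase and every barrier as measured from the separated molecules. The blind forecast that the ethoxy member would have the lower barrier holds: the barrier in electronic energy above the separated molecules at ωB97M-V/def2-TZVP//B3LYP-D3(BJ)/def2-SVP in the gas phase for the methoxymethyl member, 19.2 kcal/mol, is higher than that for the ethoxy member, 15.6 kcal/mol. In the calculation, the barrier in electronic energy above the separated molecules at ωB97M-V/def2-TZVP//B3LYP-D3(BJ)/def2-SVP in the gas phase of the ethoxy member lies 3.6 kcal/mol below that of the methoxymethyl member. As for the size of that gap, the blind forecast of 4.0 kcal/mol for the gap by which the ethoxy member would lie below the other, both barriers taken in electronic energy above the separated molecules at ωB97M-V/def2-TZVP//B3LYP-D3(BJ)/def2-SVP in the gas phase, came out 0.4 kcal/mol too large, which counts as a hit.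

A barrier is one number; what do the two transition states look like? The charges are IAO charges and the bond orders are of Wiberg's kind, in the IAO basis, at B3LYP-D3(BJ)/def2-SVP. The change sits on C9. The bond to ask about is N3-C9, with N5-C6 beside it. How do these two stand in the ethoxy member? N5-C6 is further along than N3-C9 at the transition state of the ethoxy member. How evenly do the two bonds change in each member? The synchronicity at the transition state of the ethoxy member, 0.66, is smaller than that at the transition state of the methoxymethyl member, 0.92. And the position on the path, with the overall progress? The transition state is early in both members. The two members are about the same in the mean share of their change in bond order that the two forming bonds have made and the charge on N5, all at the transition state.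

That leaves the charges on the atoms of the double bond. What does C9 itself carry, the atom that bears the change? The charge on C9 at the transition state of the ethoxy member, 0.13 e, is more positive than that at the transition state of the methoxymethyl member, -0.09 e. What about C6, its neighbour with the two methyl groups? The charge on C6 at the transition state of the methoxymethyl member, 0.04 e, is more positive than that at the transition state of the ethoxy member, 0.01 e.

Where does the step end, once the ring has closed? The reaction energy in electronic energy between the separate, relaxed molecules of the two sides at ωB97M-V/def2-TZVP//B3LYP-D3(BJ)/def2-SVP in the gas phase for the methoxymethyl member, -35.3 kcal/mol, and that for the ethoxy member, -35.5 kcal/mol, are about the same. A second method gives a check on the barriers: the barrier in electronic energy above the separated molecules at B3LYP-D3(BJ)/def2-SVP in the gas phase for the ethoxy member, 7.6 kcal/mol, is lower than that for the methoxymethyl member, 10.9 kcal/mol.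

What remains is N3, the atom that holds the ester group. The charge on N3 at the transition state of the ethoxy member, -0.30 e, is more negative than that at the transition state of the methoxymethyl member, -0.22 e. Does the charge on N3 at the transition state go along with the barrier? In this pair the lower barrier in electronic energy above the separated molecules at ωB97M-V/def2-TZVP//B3LYP-D3(BJ)/def2-SVP in the gas phase goes with the more negative charge on N3 at the transition state.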